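Take a look at what is drawn, `C[N:3]([NH:6]N)[CH2:7][CH:1]=O`, before you think about any energy. N3 carries three groups: a methyl group, the nitrogen N6 and the methylene carbon C7. N6 bears a terminal amino group, and C7 is bonded to C1, the carbon of a formyl group. Read the four atoms as a chain: N6, N3, C7, C1. What can happen to that chain?

You have two channels to follow. Channel 1 is `C[N:3]([NH:6]N)[CH2:7][CH:1]=O>>C[N:3]=[CH2:7].N[NH:6][CH:1]=O`. Here N6-C1 forms, C7-C1 and N3-N6 break, and C7-N3 rises to a double bond. The product side holds two molecules, `C=NC` and `NNC=O`. Channel 2 is `C[N:3]([NH:6]N)[CH2:7][CH:1]=O>>C[N:3]([CH:1]=O)[CH2:7][NH:6]N`. Here C7-N6 and N3-C1 form, while the same two bonds, C7-C1 and N3-N6, break. The product side is one molecule, `C[N:3]([CH:1]=O)[CH2:7][NH:6]N`, with the formyl group bonded to N3 and N6 bonded to C7. Count the bonds: one forms in channel 1, two form in channel 2, and two break in each. In both channels the reacting atoms form a ring of four atoms at the transition state.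

What would you expect from the structures alone? The forecaster reasoned that the lone pair on N6 could reach the electrophilic formyl carbon in channel 1. It thought that this would weaken C7-C1 and push electrons from C7 toward N3. It reasoned that N6 would then leave and that an imine would take shape. The forecaster pictured a strongly polarised transition state with the carbonyl oxygen absorbing charge. The forecaster argued that in channel 2 each centre would have to lose one partner and gain another at once. It thought that the orbitals would overlap poorly in that square array. The forecaster judged that the stability of the formamide product would arrive too late to help the transition state much. The forecaster expected that channel 1 would have the lower barrier.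

A word on the energies: barriers are counted from the reactant as the data set optimised it on its own; unless something else is named they are given in electronic energy, in the gas phase, at B3LYP-D3/TZVP. The energies are the RGD1 data set's own, at B3LYP-D3/TZVP; the set assigned each saddle point to its reaction with a trained classifier and reports no path followed from any of them at a DFT level; bond orders and charges are ours, at B3LYP-D3(BJ)/def2-SVP on the data set's geometries. The blind forecast that channel 1 would have the lower barrier does not hold: the barrier in electronic energy at B3LYP-D3/TZVP in the gas phase (above the reactant as the data set optimised it on its own) on channel 1, 48.9 kcal/mol, and that on channel 2, 49.1 kcal/mol, are about the same.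

Now look at the saddle points themselves. You need a measure of bond change for this: bond orders are Wiberg bond orders in the IAO basis, at B3LYP-D3(BJ)/def2-SVP on the data set's geometries. Begin with channel 1, where the optimised structure has lengths of 1.57 Å for N6-C1 and 1.73 Å for C7-C1 and 1.93 Å for N3-N6 at the transition state of channel 1. How far have these bonds come? On average the three forming and breaking bonds stand at 49% of their change in bond order. Then comes channel 2, which shows lengths of 2.55 Å for C7-N6 and 1.48 Å for N3-C1 and 2.15 Å for C7-C1 and 1.61 Å for N3-N6 at the transition state of channel 2. Inside that one structure, C7-N6 at the transition state of channel 2, 2.55 Å, is longer than N3-C1, 1.48 Å. And the bond orders here? On average the four forming and breaking bonds stand at 45% of their change in bond order at the transition state of channel 2.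

Where does that leave the two barriers? The barrier in electronic energy at B3LYP-D3/TZVP in the gas phase (above the reactant as the data set optimised it on its own) of channel 2 and that of channel 1 lie 0.2 kcal/mol apart, which counts as about the same. No winner is named among these channels: the data set holds further channels from this reactant that are not told here.

Next, what sets the two saddle points apart? How even is the change among the bonds in each structure? The synchronicity at the transition state of channel 2, 0.61, is smaller than that at the transition state of channel 1, 0.84. Look into channel 1, with C7-C1 as the bond to watch: at the transition state of channel 1, C7-C1 is less advanced than N6-C1, and at the transition state of channel 1, C7-C1 is less advanced than N3-N6. Turn to channel 2 and compare the two bonds at C1: at the transition state of channel 2, C7-C1 and N3-C1 are about equally far along. Now set N3-C1 beside the other two: N3-C1 is further along than C7-N6 at the transition state of channel 2, and at the transition state of channel 2, N3-C1 is further along than N3-N6. And C7-C1 against the same pair? At the transition state of channel 2, C7-N6 is less advanced than C7-C1, and at the transition state of channel 2, N3-N6 is less advanced than C7-C1.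

Where do the saddle points stand between their two sides? The transition state is central in both channels. Finally, what about the product sides, the two molecules of channel 1 and the single molecule of channel 2? The reaction energy in electronic energy at B3LYP-D3/TZVP in the gas phase (between the molecules of the two sides, each as the data set optimised it on its own) on channel 2, -38.9 kcal/mol, is lower than that on channel 1, -21.3 kcal/mol.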